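`CC(C)(C)/[O+]=[CH:9]/[NH:1][O-:8]`

Let us draw the ring on the board: C9, N1 and O8, three atoms, and all the bonding that matters sits among them. The starting structure is `CC(C)(C)/[O+]=[CH:9]/[NH:1][O-:8]`. In it C9 is drawn with a double bond to the positively charged oxygen that carries the tert-butyl group, C9 is joined to N1, and N1 is joined to O8, which carries the negative formal charge. O8 and C9 are two bonds apart and have no bond between them as drawn.

The product is `CC(C)(C)O[CH:9]1[O:8][NH:1]1`. Here the formal charges are gone, the tert-butoxy oxygen is singly bonded to C9, and a three-membered ring of carbon, nitrogen and oxygen stands where the open chain was. So the one bond that has to be made is C9-O8, which forms. The reacting atoms at the transition state make up that ring of three.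

What do we want to know? Where on the way does the transition state lie? How high is it? And how long is the new bond, and how much bond is in it, as we walk toward the product end?

We need conventions. For the bonding, bond orders are Wiberg bond orders in the IAO basis. For the energies, unless something else is named, an energy here is an electronic energy at B3LYP-D3(BJ)/def2-SVP in the gas phase, and a barrier is counted from the minimum at the reactant end of the path.

We begin with the place of the saddle point. In the calculation, the transition state comes at -6% of the stretch of the path in which the bonds change, and judged by how far the bond changes have come, the transition state is early. As for the shape of the route, the path has a single stage.

Now we walk along it and keep our eyes on the distance between O8 and C9, the two ends of the chain that have to meet. At our chosen stop, 22% into the stretch of the path in which the bonds change, the electronic energy at B3LYP-D3(BJ)/def2-SVP in the gas phase stands at 42.0 kcal/mol above the minimum at the reactant end of the path; C9-O8 is 1.94 Å long (bond order 0.54).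

What is there to look at next? The same pair of atoms again, this time close to the product end of the route. There, 92% into that stretch the energy stands at 8.9 kcal/mol; C9-O8 is 1.48 Å long (bond order 0.86).

That leaves the height of the climb itself. Along this path the computed structures yield a barrier in electronic energy above the minimum at the reactant end of the path at B3LYP-D3(BJ)/def2-SVP in the gas phase that comes to 49.0 kcal/mol. Beside it, on the same geometries, we write a barrier in electronic energy above the minimum at the reactant end of the path at ωB97M-V/def2-TZVP//B3LYP-D3(BJ)/def2-SVP in the gas phase that comes to 44.2 kcal/mol.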